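Student: I keep seeing different numbers for one saddle point, so which of them is "the barrier" of this reaction?

Tutor: Start with the groups on the reacting atoms in `C/[CH:4]=[CH:9]/[CH:6]=[CH2:8].O=C1C=CC(=O)[CH:2]=[C:7]1Br>>C[C@@H:4]1[CH:9]=[CH:6][CH2:8][C@H:2]2C(=O)C=CC(=O)[C@@:7]12Br`. C4 carries a methyl group, and C8 is a methylene end. On the ring, C7 carries the bromine and C2 a hydrogen, and each of these two carbons stands next to a carbonyl carbon. The step drawn here, read from left to right, is a Diels-Alder reaction. C8-C2 and C4-C7 are the new bonds. C6-C9 rises to a double bond, while C8-C6, C9-C4 and C2-C7 each drop to a single bond. The transition state is exo, and its reacting atoms form a ring of six atoms.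

That saddle point is one structure, but which energy do we read from it? What happens to the barrier as each further term enters?

For a starting point, barriers are counted from the separated molecules; unless something else is named they are given in electronic energy, in the gas phase, at ωB97M-V/def2-TZVP//B3LYP-D3(BJ)/def2-SVP. On that convention, the step has a 14.5 kcal/mol barrier at ωB97M-V/def2-TZVP//B3LYP-D3(BJ)/def2-SVP in the gas phase, in electronic energy, above the separated molecules.

What does the zero-point energy do? With that term included, the step has a 16.2 kcal/mol barrier at ωB97M-V/def2-TZVP//B3LYP-D3(BJ)/def2-SVP in the gas phase, in electronic energy with zero-point energy, above the separated molecules.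

The calculation then places the step at a 15.4 kcal/mol barrier at ωB97M-V/def2-TZVP//B3LYP-D3(BJ)/def2-SVP in the gas phase, in enthalpy, above the separated molecules.

Now for the free energy. The free energy of activation is the difference in Gibbs free energy between the transition state and the separated reactants, at a stated temperature and standard state. Here the step has a 30.2 kcal/mol barrier at ωB97M-V/def2-TZVP//B3LYP-D3(BJ)/def2-SVP in the gas phase, in free energy (harmonic, 1 atm), above the separated molecules.

The low modes can be given their own treatment. Treated that way, the step has a 30.6 kcal/mol barrier at ωB97M-V/def2-TZVP//B3LYP-D3(BJ)/def2-SVP in the gas phase, in free energy (low modes after Grimme, 1 atm), above the separated molecules.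

The standard state is the last choice to look at. With the new standard state and the harmonic modes, the step has a 28.3 kcal/mol barrier at ωB97M-V/def2-TZVP//B3LYP-D3(BJ)/def2-SVP in the gas phase, in free energy (harmonic, 1 M), above the separated molecules. With the low modes treated separately, the computed value is a 28.7 kcal/mol barrier at ωB97M-V/def2-TZVP//B3LYP-D3(BJ)/def2-SVP in the gas phase, in free energy (low modes after Grimme, 1 M), above the separated molecules.

And where does the step lead? The path shows a -31.9 kcal/mol reaction energy at B3LYP-D3(BJ)/def2-SVP in the gas phase, in electronic energy, between the minima at the two ends of the path. The step has a -38.5 kcal/mol reaction energy at ωB97M-V/def2-TZVP//B3LYP-D3(BJ)/def2-SVP in the gas phase, in electronic energy, between the minima at the two ends of the path.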